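Bonds to sort out in `c1c(/C=C/[CH:3]=[CH:7]/C(=O)N2CCCCC2)ccc(OC)c1.[CH:6]1[CH:5]=[CH:2]C[CH:8]=1.c1c(C(F)(F)F)cc(NC(Nc2cc(C(F)(F)F)cc(c2)C(F)(F)F)=S)cc1C(F)(F)F>>C([C@H:7]1[C@H:8]2[CH:6]=[CH:5][C@@H:2]([C@@H:3]1/C=C/c1ccc(cc1)OC)C2)(N1CCCCC1)=O.C(F)(F)(c1cc(cc(C(F)(F)F)c1)NC(Nc1cc(cc(c1)C(F)(F)F)C(F)(F)F)=S)F`: C3-C2 forms and C7-C8 forms. Nothing breaks outright in the drawing; the other changes are in the double bonds. C3-C7 drops to a single bond. In the ring of the cyclopentadiene, C2-C5 and C6-C8 each drop to a single bond, and C5-C6 turns into a double bond.

In kind, the step is a Diels-Alder reaction of an unsaturated carbonyl compound with a thiourea beside it.

Now for what sits on the reacting atoms. C7 carries the amide carbonyl, whose nitrogen belongs to the piperidine ring. C3 carries the alkene that runs on to the methoxyphenyl ring, and that alkene stands unchanged in the product. C2 and C8 are joined through the methylene carbon of the cyclopentadiene, and in the product that carbon links them as a bridge. The diaryl thiourea appears on both sides of the arrow, drawn identically, with no drawn bond to the substrate.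

Open questions for myself: with different groups on C3 and C7, are the new bonds equally long at the saddle point? How far have the double bonds changed there? How high is the barrier, and where does the step finish? The source of both geometries and energies is a neural network potential, OrbMol v2. The potential was trained to match ωB97M-V/def2-TZVPD. Geometries and energies both include a correction from a small network taught on related steps at the potential's target DFT level.

Lengths come first. C7-C8 at the transition state, 2.28 Å, is longer than C3-C2, 2.11 Å. For scale, the product has C3-C2 of length 1.57 Å at the product end and C7-C8 measuring 1.57 Å at the path's product end.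

Next, the bonding at the transition state. Bond orders are Wiberg's, computed with GFN2-xTB. The new bonds carry a C3-C2 bond order of 0.36 at the saddle and a C7-C8 bond order of 0.28. On the substrate, the alkene between the reacting carbons shows a C3-C7 bond order of 1.39. The cyclopentadiene ring shows a C2-C5 bond order of 1.44, a C6-C8 bond order of 1.47 and a C5-C6 bond order of 1.41.

Now the energy. The measure is gas-phase electronic energy, from the reactant-side minimum; at the reactant end the molecules form one complex. For this step the calculation shows a barrier that comes to 22.0 kcal/mol. And the finish? The step comes out with a -16.7 kcal/mol reaction energy between the path's two minima, where the products remain together as one complex. A single conformer and arrangement of the partners was followed, and a lower one is not ruled out. Not drawn is a hydrogen bond at all three points, from a hydrogen on nitrogen of the diaryl thiourea to a carbonyl oxygen. Not drawn is a hydrogen bond at all three points, from another hydrogen on nitrogen of the diaryl thiourea to a carbonyl oxygen. The carbonyl group on the alkene lies under the diene (endo), and the other approach is not told here.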